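Notes on one step, reading the structures: `Clc1ccc([C:2]#[N+:9][S-:1])cc1.CC(=O)[C:7]#[CH:6]>>CC(=O)[c:7]1[s:1][n:9][c:2](-c2ccc(Cl)cc2)[cH:6]1`. On the left, C2 carries the chlorophenyl group and is joined to N9, and N9 is joined to S1. S1 bears the formal negative charge and N9 the formal positive one. In the alkyne, C7 carries the acetyl group and C6 is the terminal carbon with its hydrogen. On the right, S1, N9, C2, C6 and C7 make up a five-membered ring. The acetyl group is still on C7, next to S1, and the chlorophenyl group is still on C2, next to N9. C6, with its hydrogen, lies between C2 and C7.

Two new bonds close that ring: C2-C6 forms and S1-C7 forms. C2-N9 is drawn as a triple bond on the left and as a ring bond on the right, and C6-C7 likewise. The step drawn here, read from left to right, is a 1,3-dipolar cycloaddition of a nitrile sulfide to an alkyne.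

Note on the setup: the saddle point and the minima on both sides were optimised at B3LYP-D3(BJ)/def2-SVP, and the other levels here are single points on those geometries. How high is the saddle point at the geometry's own level, and where does the ring product end up? Energies are given in electronic energy at B3LYP-D3(BJ)/def2-SVP in the gas phase, unless something else is named, and a barrier is counted from the separated molecules. The calculation gives a 3.0 kcal/mol barrier in electronic energy above the separated molecules at B3LYP-D3(BJ)/def2-SVP in the gas phase. The step as a whole comes with a reaction energy in electronic energy between the separate, relaxed molecules of the two sides at B3LYP-D3(BJ)/def2-SVP in the gas phase that comes to -85.2 kcal/mol.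

Now swap the functional and keep the basis set: what do the same structures give? Here the barrier is a 2.6 kcal/mol barrier in electronic energy above the separated molecules at PBE0-D3(BJ)/def2-SVP//B3LYP-D3(BJ)/def2-SVP in the gas phase. For the whole step there is a reaction energy in electronic energy between the separate, relaxed molecules of the two sides at PBE0-D3(BJ)/def2-SVP//B3LYP-D3(BJ)/def2-SVP in the gas phase that comes to -95.8 kcal/mol. Going from B3LYP-D3(BJ)/def2-SVP to PBE0-D3(BJ)/def2-SVP//B3LYP-D3(BJ)/def2-SVP, in electronic energy in the gas phase, moves the barrier, counted from the separated molecules, by 0.4 kcal/mol, which counts as about the same.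

Last question: with that functional kept, what does the other basis set give? The calculation finds a 4.4 kcal/mol barrier in electronic energy above the separated molecules at PBE0-D3(BJ)/def2-TZVP//B3LYP-D3(BJ)/def2-SVP in the gas phase. The whole step carries a reaction energy in electronic energy between the separate, relaxed molecules of the two sides at PBE0-D3(BJ)/def2-TZVP//B3LYP-D3(BJ)/def2-SVP in the gas phase that comes to -94.3 kcal/mol. Going from B3LYP-D3(BJ)/def2-SVP to PBE0-D3(BJ)/def2-TZVP//B3LYP-D3(BJ)/def2-SVP, in electronic energy in the gas phase, raises the barrier, counted from the separated molecules, by 1.4 kcal/mol.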